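Which bonds have to be made and broken in `C[S@:7](=[O:2])[CH2:1]/[CH:4]=[CH:3]/c1ccco1>>C[S:7][O:2][C@H:3](c1ccco1)[CH:4]=[CH2:1]`? The step drawn here, read from left to right, is a [2,3]-sigmatropic rearrangement of an allylic sulfoxide or selenoxide (the Mislow-Evans type). You need C3-O2 as the new bond, and you lose C1-S7. Three further bonds change in the same step: S7-O2 drops to a single bond, C3-C4 drops to a single bond, and C4-C1 rises to a double bond.

Now look at the reactant, `C[S@:7](=[O:2])[CH2:1]/[CH:4]=[CH:3]/c1ccco1`, and ask what stands at each reacting atom. The sulfur S7 carries three groups as drawn: a methyl group, the oxygen O2 through a double bond, and the methylene carbon C1. Its configuration is specified in the drawing. From C1 the chain runs to C4, and C4 is joined by a double bond to C3, drawn with the E configuration. What does C3 bear? It has a hydrogen and a furan ring, attached through the ring carbon next to the furan oxygen. That ring takes no part in the bonds you have just listed. At the saddle point the reacting atoms form a ring of five atoms: S7, O2, C3, C4 and C1.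

And what is new in the product, `[CH2:1]=[CH:4][C@H:3]([O:2][S:7]C)c1ccco1`? O2 now links S7 to C3, which gives a sulfenate ester. C3 bears O2, the furan ring, a hydrogen and C4, and the drawing specifies its configuration. C1 has become the methylene end of a terminal double bond to C4, and S7 keeps its methyl group.

Geometries from B3LYP-D3(BJ)/def2-SVP; on them electronic energies in the gas phase, barriers from the reactant at its lowest located minimum. Between M06-2X/def2-TZVP and ωB97M-V/def2-TZVP this step's barrier moves by +0.1 kcal/mol: from 25.7 kcal/mol to 25.8 kcal/mol. For that change the class's median is +0.4 kcal/mol over 63 steps computed alike; eight of ten lie between -0.3 kcal/mol and +1.0 kcal/mol; this step lies inside that span. A small median move, +0.4 kcal/mol: what counts on a next step of this class computed alike is the allowance, 0.7 kcal/mol around the barrier at M06-2X/def2-TZVP with the median added: it held in eight of ten or more of these steps. For this step the sum is 26.1 kcal/mol and the barrier at ωB97M-V/def2-TZVP 25.8 kcal/mol: 0.3 kcal/mol apart, within the allowance; taken as it is, the barrier at M06-2X/def2-TZVP misses that at ωB97M-V/def2-TZVP by 0.1 kcal/mol; this step is itself among the 63 steps counted.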